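`CN(C)C(=O)[CH:2]=[N+:8]=[N-:6].FC(F)C[C:4]#[CH:7]>>CN(C)C(=O)[C@@H:2]1[N:8]=[N:6][C:4](CC(F)F)=[CH:7]1`

`c1ccc([CH:2]=[N+:8]=[N-:6])cc1.FC(F)C[C:4]#[CH:7]>>FC(F)C[C:4]1=[CH:7][C@H:2](c2ccccc2)[N:8]=[N:6]1`

As drawn, from left to right, either reaction is a 1,3-dipolar cycloaddition of a diazo compound to an alkyne.

The alkyne is the same in both reactions. It has a hydrogen on its end carbon, C7, and on its inner carbon, C4, a methylene link that carries a difluoromethyl end. The reacting part of the diazo compound is also the same: C2 bears one hydrogen and is double-bonded to the central nitrogen, N8, which has the positive formal charge and is joined to the end nitrogen, N6, which has the negative one. Two bonds form, C2-C7 and N6-C4. C2-N8 drops to a single bond, and C7-C4 goes from a triple to a double bond. No atom leaves: each product holds every atom of its two starting molecules.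

The one group that differs stands on C2, an atom that gains a bond, and is therefore attached directly to a reacting atom. In the dimethylcarbamoyl member, C2 carries the carbonyl carbon of an amide whose nitrogen holds two methyl groups. In the phenyl member, C2 carries a benzene ring through one of its carbons.

Each product is a ring of five atoms: C2, N8, N6, C4 and C7. It has one double bond between N8 and N6 and another between C4 and C7. C2 is now a ring carbon with four single bonds, to N8, C7, its hydrogen and the varied group.

Either member's barrier starts from the separated molecules; the kind of energy and the medium stay the same throughout: electronic energy, in the gas phase; the geometries come from B3LYP-D3(BJ)/def2-SVP for both levels; which barrier is the lower is said only for gaps over 1.0 kcal/mol.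

At B3LYP-D3(BJ)/def2-SVP the barrier is 15.2 kcal/mol for the dimethylcarbamoyl member and 11.7 kcal/mol for the phenyl member; the gap is 3.5 kcal/mol, and the lower barrier is the phenyl member's.

The dimethylcarbamoyl member's barrier stands at 19.9 kcal/mol and the phenyl member's at 15.6 kcal/mol at ωB97M-V/def2-TZVP; the phenyl member's is the lower by 4.3 kcal/mol.

Set against B3LYP-D3(BJ)/def2-SVP, ωB97M-V/def2-TZVP moves the dimethylcarbamoyl member's barrier by +4.7 kcal/mol and the phenyl member's by +3.9 kcal/mol; taken as the phenyl member's barrier less the dimethylcarbamoyl member's, the gap is -3.5 kcal/mol at B3LYP-D3(BJ)/def2-SVP and -4.3 kcal/mol at ωB97M-V/def2-TZVP, a move of 0.8 kcal/mol.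

Across 407 counted pairs of 380 reactions in this class, the median size of a barrier's move is 3.6 kcal/mol, that of a gap's move 0.4 kcal/mol; 1.1 kcal/mol or less is the move of eight gaps in ten; the order that is called at B3LYP-D3(BJ)/def2-SVP, in 282 pairs, stands at ωB97M-V/def2-TZVP in 258, is turned round in 5 and is too close to call in 19; the count takes in this pair too.

If a further pair of this class is in question, what the gap is at B3LYP-D3(BJ)/def2-SVP serves as the estimate at ωB97M-V/def2-TZVP, and eight of ten stay within 1.1 kcal/mol of that; a single barrier is another matter: its median move, 3.6 kcal/mol, is at least twice the gap's, 0.4 kcal/mol; none of these numbers says how accurate either level is.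

This pair's gap moves by 0.8 kcal/mol, within the allowance of 1.1 kcal/mol; the phenyl member has the lower barrier at B3LYP-D3(BJ)/def2-SVP and at ωB97M-V/def2-TZVP alike: the order holds.

How often such an estimate holds was counted on some computed cases of the class; for further cases it may hold less often.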